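Two bonds have to be made and two broken, and the labels that name them stand in the reaction as drawn: `[BH3-:5][NH3+:4].C[C:6](C)=[N:2]c1ccc(Br)cc1>>[BH2:5][NH2:4].C[CH:6](C)[NH:2]c1ccc(Br)cc1`. The step drawn here, read from left to right, is a transfer of two hydrogens from an amine borane to an imine. H4-N2 and H5-C6 are the bonds to make; H4-N4 and B5-H5 are the bonds to break. The amine borane `[BH3-:5][NH3+:4]` is a single boron-nitrogen unit: B5 carries three hydrogens, one of them H5, and N4 carries three hydrogens, one of them H4. It is drawn with a negative formal charge on B5 and a positive one on N4, and the whole molecule is neutral. The imine `C[C:6](C)=[N:2]c1ccc(Br)cc1` has C6 doubly bonded to N2. C6 carries two methyl groups, and N2 carries a benzene ring with a bromine para to N2. H5 passes from B5 to C6, and H4 passes from N4 to N2. C6-N2 drops to a single bond. On the right stands the aminoborane `[BH2:5][NH2:4]`, drawn with no formal charges, with B5 and N4 each bearing two hydrogens. Beside it stands the secondary amine `C[CH:6](C)[NH:2]c1ccc(Br)cc1`, where C6 bears the former H5 and two methyl groups and N2 bears the former H4 and the ring. Every barrier is taken from the separated molecules; the level is B3LYP-D3(BJ)/def2-SVP throughout, and the kind of energy is electronic; a solvent model enters by single points alone, on the geometries optimised in the gas phase. For this step a barrier of 5.3 kcal/mol in the gas phase stands beside one of 11.5 kcal/mol in a conductor-like polarizable continuum model of toluene: the change of medium shifts the barrier by +6.2 kcal/mol. Across the 117 steps counted in this class, the shift of the barrier has +5.2 kcal/mol as its median and +3.7 kcal/mol to +6.1 kcal/mol as the span of eight in ten; this step belongs to those counted and lies above that span. If a further step of this class is in question, the barrier in the gas phase plus 5.2 kcal/mol serves as the estimate of the one in the conductor-like model of toluene, the margin being 1.5 kcal/mol, the span's greatest distance from the median; the margin speaks of the shift alone and leaves open whether the continuum model is right. This step's barrier by the rule is 5.3 kcal/mol plus 5.2 kcal/mol, which is 10.5 kcal/mol, beside 11.5 kcal/mol computed in the conductor-like model of toluene; the two lie 1.0 kcal/mol apart, inside the margin; without the 5.2 kcal/mol of the rule the gap is 6.2 kcal/mol; a step past the span's end nearer the median may still be inside the margin, which goes by the longer side. This step's gas-phase barrier is better taken from ωB97M-V/def2-TZVP, which on the same geometries gives 12.4 kcal/mol.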